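`Fc1cc(-c2cn[nH]c2)c[cH:3][c:1]1[NH:6][C:5](=[O:4])[C@@H:2]1Oc2ccccc2OC1`

You begin at C5, which carries O4 and C2, and C2 belongs to a dioxane ring fused to a benzene ring. At the other end stands N6, which carries H6 and C1, and C1 belongs to a second benzene ring, with a fluorine on one neighbouring carbon, C3 on the other, and a pyrazole ring on the carbon across from C1. Here is the molecule: `Fc1cc(-c2cn[nH]c2)c[cH:3][c:1]1[NH:6][C:5](=[O:4])[C@@H:2]1Oc2ccccc2OC1` What moves? What happens here is a rotation about the carbon-nitrogen bond of an N-aryl amide. Which atoms swap sides as C5-N6 turns? C1 and H6 trade places: C1 is on the side of O4 in the first minimum, H6 in the second minimum. Who did the work? The source of both energies and geometries is OrbMol v2, a neural network potential.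

The forecaster, seeing only the drawing and the motion, took C5-N6 for an amide bond with partial double-bond character and saw that turning it broke the overlap between the nitrogen lone pair and the carbonyl. The start looked like the usual trans anilide, with H6 pointing toward the ring oxygen on C2 and leaning toward the fluorine, the aryl ring almost in the amide plane, and the hydrogen on C3 resting near O4 in a weak attractive contact. The end form put H6 beside O4 and the aryl group against the crowded substituent at C2, which, the forecaster reasoned, lost those contacts, twisted the ring and left the dipoles worse arranged, so it was judged clearly higher than the start. The barrier seemed lower than in a simple alkyl amide, since the aryl group competed for the lone pair and the electron-poor fluorinated ring weakened donation further. Against that stood the electron-withdrawing oxygen on C2, which sharpened the demand on the carbonyl, and the internal contacts that stabilised the start. At the transition state the forecaster pictured a pyramidal nitrogen with its lone pair decoupled and a stretched C5-N6.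

Take the energies first. Gas-phase electronic energy is meant, measured from the starting minimum. The computation returns a 10.5 kcal/mol barrier and 11.6 kcal/mol for the reverse step. One starting conformer underlies the barrier. The guess for the barrier, 16.0 kcal/mol, came out 5.5 kcal/mol too high. Where does the step end? The step ends 1.1 kcal/mol below its start, and the forecast of 4.5 kcal/mol for the end minus the start lay 5.6 kcal/mol too high.

Turn to the geometry. In the first minimum C5-N6 is 1.37 Å, at the saddle point 1.45 Å, in the second minimum 1.37 Å. The guess of 1.43 Å for the axis at the saddle point came out 0.02 Å too short. What happens at the nitrogen? The sum of the three bond angles at N6 is 360° in the first minimum, about 335° at the saddle and 359° in the second minimum. And the carbonyl carbon? In the first minimum C5-O4 is 1.20 Å, at the saddle point 1.19 Å, in the second minimum 1.21 Å, and C5-C2 is 1.52 Å at the saddle, against 1.54 Å in the first minimum and 1.53 Å in the second minimum. Follow the torsions next. In the first minimum the torsion angle O4-C5-N6-H6 is about 175°, at the saddle point 52°, in the second minimum about 0°. The torsion O4-C5-N6-C1 reads -72° at the saddle, against about 0° in the first minimum and about -170° in the second minimum. At the transition state C1 and H6 straddle the carbonyl plane and lean toward O4. Does the aryl ring stay put? A turn about N6-C1 comes with the motion: at the transition state the departure from flat about N6-C1 comes to about 35°; it is about 65° in the first minimum and about 60° in the second minimum. In this starting conformer the aryl ring is turned much further out of the amide plane than the forecaster guessed. The potential approximates ωB97M-V/def2-TZVPD. Was every path over the top explored? Only one of the two paths over the top was calculated.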